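`CO[C:7](/[CH:3]=[CH:9]/COC[CH:8]=[CH2:6])=[CH2:2]`

A: Read the groups off the drawing. C7 bears a methoxy group and the methylene end C2, and C3 links C7 to C9. From C9 a methylene, an ether oxygen and another methylene lead on to C8, whose double bond ends at the methylene C6.

B: And the step as drawn?

A: Written out, it is `CO[C:7](/[CH:3]=[CH:9]/COC[CH:8]=[CH2:6])=[CH2:2]>>CO[C:7]1=[CH:3][C@@H:9]2COC[C@@H:8]2[CH2:6][CH2:2]1`. The step drawn here, read from left to right, is an intramolecular Diels-Alder reaction.

B: Which bonds change?

A: C9-C8 forms and C2-C6 forms. C3-C7 rises to a double bond, and C9-C3, C7-C2 and C8-C6 each drop to a single bond.

B: What would one have predicted from the structures alone?

A: The forecaster reasoned that the ether tether would hold C8 close to C9 and that C2 and C6 would have to swing a long way to meet. It expected C9-C8 to change before C2-C6.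

B: And the path as a whole?

A: The forecaster pictured both bonds forming in one concerted event, and it expected a single stage through one saddle point. The transition state should sit midway between the two ends.

B: The height of the climb?

A: The forecaster reasoned that a plain unactivated alkene should keep the barrier up and that the tether should lower it somewhat.

B: Then to the calculation. On what terms do we read it?

A: Unless the sentence names something else, read every energy as electronic energy at B3LYP-D3(BJ)/def2-SVP in the gas phase and every barrier as measured from the minimum at the reactant end of the path. Bond orders are Wiberg bond orders in the IAO basis and charges are IAO charges.

B: Take C9-C8 and C2-C6 at the opening point.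

A: 2% of the way along the stretch of the path in which the bonds change, the electronic energy at B3LYP-D3(BJ)/def2-SVP in the gas phase lies 9.0 kcal/mol above the minimum at the reactant end of the path; C9-C8 measures 2.65 Å (bond order 0.05), C2-C6 measures 2.69 Å (0.07).

B: Where does the transition state lie?

A: 45% of the stretch of the path in which the bonds change lies before the transition state. On its place, the blind forecast that the transition state would be central does not hold: early or late is judged here by the bond orders: on average the two forming bonds have come 36% of their way at the transition state (early under 40%, late over 60%), which makes it early; the place on the way, in per cent of the stretch, is a second measure.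

B: How high does the saddle point stand?

A: The calculation gives a 25.9 kcal/mol barrier above the minimum at the reactant end of the path, in electronic energy at ωB97M-V/def2-TZVP//B3LYP-D3(BJ)/def2-SVP in the gas phase. The same saddle point also carries a 20.3 kcal/mol barrier above the minimum at the reactant end of the path, in electronic energy at B3LYP-D3(BJ)/def2-SVP in the gas phase. The blind forecast of 24.0 kcal/mol for the barrier in electronic energy above the minimum at the reactant end of the path at B3LYP-D3(BJ)/def2-SVP in the gas phase proved 3.7 kcal/mol too high.

B: What shape has the path?

A: The blind forecast that the path would run in one stage holds: along the path the bonds change in one stage.

B: Do C9-C8 and C2-C6 change together or one after the other?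

A: C9-C8 reaches half of its change at 56% of the stretch of the path in which the bonds change, and C2-C6 reaches half of its change at 51% of that stretch. The blind forecast that C9-C8 would change before C2-C6 along the path stays open: the calculation does not settle it.

B: Now C9-C8 and C2-C6 towards the close of the stretch.

A: 97% of the way along the stretch of the path in which the bonds change, the electronic energy at B3LYP-D3(BJ)/def2-SVP in the gas phase lies 20.9 kcal/mol below the minimum at the reactant end of the path; C9-C8 measures 1.72 Å (bond order 0.90), C2-C6 measures 1.63 Å (0.96). The point at 97% of that stretch is not the path's end: its energy stands 15.8 kcal/mol above the minimum at the product end of the path. The step carries a reaction energy that comes to -36.7 kcal/mol between the minima at the two ends of the path, in electronic energy at B3LYP-D3(BJ)/def2-SVP in the gas phase.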